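`C[C:2](C)=[CH:6]C(F)F.C1CC1[C:4](=[O:7])[O:5][OH:3]>>C[C:2]1(C)[C@@H:6](C(F)F)[O:3]1.C1CC1[C:4]([OH:7])=[O:5]`

`C[C:2](C)=[CH:6]C(F)F.CC(C)[C:4](=[O:7])[O:5][OH:3]>>C[C:2]1(C)[C@H:6](C(F)F)[O:3]1.CC(C)[C:4]([OH:7])=[O:5]`

The two reactions drawn here belong to one class: read from left to right, each is an epoxidation of an alkene by a peracid (the Prilezhaev reaction).

The single change: the group on C4 of the peracid is a cyclopropyl ring in the cyclopropyl member and an isopropyl group in the isopropyl member. The alkene partner is the same molecule in both, with a double bond between C2 and C6, two methyl groups on C2 and a difluoromethyl group on C6. In the peracid, C4 is double-bonded to O7 and single-bonded to O5, O5 is joined to O3, and O3 carries H3.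

Same bond changes in both reactions. C2-O3 and C6-O3 form, and C2-C6 drops to a single bond. O3-O5 breaks, O3-H3 breaks, and H3-O7 forms. O5-C4 rises to a double bond, while C4-O7 drops to a single bond.

Position of the changed group: it sits on C4. No bond to C4 forms or breaks, though both its bonds to oxygen change order. C4 is next to O5, which loses O3, and next to O7, which gains H3.

Products: an epoxide, its ring made of C2, C6 and O3, and a carboxylic acid with the former H3 on O7 and the member's group still on C4. The epoxides drawn are mirror images, but the hand at C6 is arbitrary: each reaction gives both enantiomers.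

Which barrier is the lower is said only for gaps over 1.0 kcal/mol; both members' barriers are counted from the separated molecules; the numbers compared are electronic energies in the gas phase; the energies at both levels rest on the geometries optimised at B3LYP-D3(BJ)/def2-SVP.

For the cyclopropyl member the barrier at B3LYP-D3(BJ)/def2-SVP is 11.1 kcal/mol, for the isopropyl member it is 10.3 kcal/mol, a gap of 0.8 kcal/mol: too close to call.

The cyclopropyl member comes to a barrier of 14.4 kcal/mol at B3LYP-D3(BJ)/def2-TZVP, the isopropyl member to one of 13.3 kcal/mol; the isopropyl member's is the lower by 1.1 kcal/mol.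

Between B3LYP-D3(BJ)/def2-SVP and B3LYP-D3(BJ)/def2-TZVP the two barriers move by +3.3 kcal/mol (the cyclopropyl member) and +3.0 kcal/mol (the isopropyl member); taken as the isopropyl member's barrier less the cyclopropyl member's, the gap is -0.8 kcal/mol at B3LYP-D3(BJ)/def2-SVP and -1.1 kcal/mol at B3LYP-D3(BJ)/def2-TZVP, a move of 0.3 kcal/mol.

Among 551 counted pairs that 404 reactions of the class form, barriers move by 1.8 kcal/mol in the median, gaps by 0.5 kcal/mol, each taken without its sign; in eight of ten pairs the gap moves by 1.0 kcal/mol at most; of the 390 pairs whose gap is called at B3LYP-D3(BJ)/def2-SVP, the order is kept at B3LYP-D3(BJ)/def2-TZVP by 355, turned round by none and too close to call for 35; this pair is among those counted.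

As for a further pair of this class, the gap at B3LYP-D3(BJ)/def2-SVP stands for the gap at B3LYP-D3(BJ)/def2-TZVP, give or take 1.0 kcal/mol in eight cases of ten; a single barrier is another matter: its median move, 1.8 kcal/mol, is at least twice the gap's, 0.5 kcal/mol; what is counted is how the change of level carries through a pair, not the error of either level.

Worked on this pair: a move of 0.3 kcal/mol, within the 1.0 kcal/mol that eight of ten keep; the order of the two is too close to call at B3LYP-D3(BJ)/def2-SVP and called at B3LYP-D3(BJ)/def2-TZVP, with the isopropyl member the lower.

How often such an estimate holds was counted on some computed cases of the class; for further cases it may hold less often.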